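`COC(=O)O[CH:8]=[CH2:1].Clc1ccc([C:5](=[O:9])[O:4][OH:2])cc1`

The alkene carbon C8 carries the oxygen of a methyl carbonate group, and C1 next to it is a plain methylene end. In the peracid, O2 carries H2 and is joined to O4. O4 is bonded to C5, the carbonyl carbon that also carries O9 and a benzene ring with a chlorine opposite. The whole step is drawn as `COC(=O)O[CH:8]=[CH2:1].Clc1ccc([C:5](=[O:9])[O:4][OH:2])cc1>>COC(=O)O[C@H:8]1[CH2:1][O:2]1.Clc1ccc([C:5]([OH:9])=[O:4])cc1`.

As drawn, from left to right, this step is an epoxidation of an alkene by a peracid (the Prilezhaev reaction).

O2 forms new bonds to C1 and C8, the O2-O4 bond breaks, and H2 leaves O2 for O9. C1-C8 drops to a single bond, and so does C5-O9, while O4-C5 rises to a double bond.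

The forecaster reasoned that the carbonate oxygen would share its lone pair with its own carbonyl group. It thought the double bond should then behave much like that of a plain terminal alkene. It expected the chlorine to make the peracid somewhat more electrophilic and to take a little off the barrier. The forecaster judged the carbonate weakly deactivating and expected a barrier toward the top of the range it assumed for terminal alkenes. The forecaster reasoned that a weak oxygen-oxygen bond and a carbon-carbon pi bond would be traded for two strong carbon-oxygen bonds and a stabilized acid. It expected a strongly exothermic step even after the three-membered ring took back some of the gain. It thought the carbonate oxygen on C8 would change this very little.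

How high is the climb? Unless something else is named, an energy here is an electronic energy at ωB97M-V/def2-TZVP on geometries from B3LYP-D3(BJ)/def2-SVP in the gas phase and a barrier is counted from the separated molecules. For this saddle point the calculation gives a 27.0 kcal/mol barrier in electronic energy above the separated molecules at ωB97M-V/def2-TZVP//B3LYP-D3(BJ)/def2-SVP in the gas phase. The blind forecast of 18.0 kcal/mol for the barrier in electronic energy above the separated molecules at ωB97M-V/def2-TZVP//B3LYP-D3(BJ)/def2-SVP in the gas phase lies 9.0 kcal/mol under the calculated value.

The same structures can be rescored with other methods. With the saddle point and the minima on both sides kept as optimised at B3LYP-D3(BJ)/def2-SVP, the barrier in electronic energy above the separated molecules in the gas phase comes to 15.4 kcal/mol at B3LYP-D3(BJ)/def2-SVP, 17.0 kcal/mol at B3LYP-D3(BJ)/def2-TZVP, 30.9 kcal/mol at M06-2X/def2-TZVP and 27.0 kcal/mol at ωB97M-V/def2-TZVP. Two comparisons start from the method that made the geometries. Going from B3LYP-D3(BJ)/def2-SVP to B3LYP-D3(BJ)/def2-TZVP//B3LYP-D3(BJ)/def2-SVP, in electronic energy in the gas phase, raises the barrier, counted from the separated molecules, by 1.6 kcal/mol. Going from B3LYP-D3(BJ)/def2-SVP to M06-2X/def2-TZVP//B3LYP-D3(BJ)/def2-SVP, in electronic energy in the gas phase, raises the barrier, counted from the separated molecules, by 15.5 kcal/mol.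

Now the continuum solvents. At B3LYP-D3(BJ)/def2-SVP, in electronic energy, a conductor-like polarizable continuum model of acetonitrile in place of the gas phase lowers the barrier, counted from the separated molecules, by 2.0 kcal/mol. For the same solvent, at B3LYP-D3(BJ)/def2-SVP, in electronic energy, the SMD (solvation model based on density) continuum model of acetonitrile in place of the gas phase lowers the barrier, counted from the separated molecules, by 1.9 kcal/mol. The other solvent comes next. At B3LYP-D3(BJ)/def2-SVP, in electronic energy, a conductor-like polarizable continuum model of toluene in place of the gas phase moves the barrier, counted from the separated molecules, by 1.0 kcal/mol: the two values count as about the same. Likewise, at B3LYP-D3(BJ)/def2-SVP, in electronic energy, the SMD (solvation model based on density) continuum model of toluene in place of the gas phase moves the barrier, counted from the separated molecules, by 0.7 kcal/mol: the two values count as about the same.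

Now to where the step leads. The path ends with a -59.1 kcal/mol reaction energy in electronic energy between the minima at the two ends of the path at ωB97M-V/def2-TZVP//B3LYP-D3(BJ)/def2-SVP in the gas phase. The geometry method itself gives a -58.7 kcal/mol reaction energy in electronic energy between the minima at the two ends of the path at B3LYP-D3(BJ)/def2-SVP in the gas phase. The separated molecules give a -51.5 kcal/mol reaction energy in electronic energy between the separate, relaxed molecules of the two sides at ωB97M-V/def2-TZVP//B3LYP-D3(BJ)/def2-SVP in the gas phase. The blind forecast of -45.0 kcal/mol for the reaction energy in electronic energy between the separate, relaxed molecules of the two sides at ωB97M-V/def2-TZVP//B3LYP-D3(BJ)/def2-SVP in the gas phase lies 6.5 kcal/mol over the calculated value.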